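`CS[C:8]([O:5][C:7](C)(C)[CH:3]=[CH2:9])=[S:2]`

Two methyl groups sit on C7 and a methylsulfanyl group sits on C8 in the reaction as drawn, `CS[C:8]([O:5][C:7](C)(C)[CH:3]=[CH2:9])=[S:2]>>CS[C:8](=[O:5])[S:2][CH2:9][CH:3]=[C:7](C)C`. The step drawn here, read from left to right, is a [3,3] rearrangement of an O-allylic thiono compound to the S-allylic thiolo compound, drawn as one step. The reactant, `[CH2:9]=[CH:3][C:7](C)(C)[O:5][C:8](=[S:2])SC`, has no ring: C8 carries S2 by a double bond and O5 by a single bond, O5 links C8 to C7, and C7 bears, beside its methyl groups, a vinyl group made up of C3 and the terminal methylene carbon C9. C3 carries one hydrogen and C9 carries two. The product, `CS[C:8](=[O:5])[S:2][CH2:9][CH:3]=[C:7](C)C`, has no ring either: C8 is the carbon of a carbonyl group, bonded to O5 and to two sulfur atoms, S2 and the sulfur of the methylsulfanyl group. S2 links C8 to C9, which is a methylene carbon joined to C3, and C3 carries one hydrogen and is doubly bonded to C7, the carbon with the two methyl groups. On the product side, S2-C9 is the new bond, and O5-C7 is gone. C8-O5 rises to a double bond, and S2-C8 drops to a single bond. C7-C3 rises to a double bond, and C3-C9 drops to a single bond. Electronic energies in the gas phase are used throughout; one set of geometries, optimised at B3LYP-D3(BJ)/def2-SVP, serves both levels; by reaction energy is meant the difference between the reactant and the product, each at its lowest located minimum. This step's reaction energy is -15.5 kcal/mol at M06-2X/def2-TZVP and -16.4 kcal/mol at ωB97M-V/def2-TZVP: a shift of -0.9 kcal/mol. For this class (344 counted steps), the shift has its median at -1.4 kcal/mol; -1.8 kcal/mol to -1.1 kcal/mol holds eight of ten; this step, one of those counted, lies over that span. As to a further step of the class, its reaction energy at M06-2X/def2-TZVP less 1.4 kcal/mol stands for the one at ωB97M-V/def2-TZVP, allowing 0.4 kcal/mol, that span's farthest reach from its median; what the margin covers is the shift's spread among the counted steps, not the error of either level. This step by the rule: -15.5 kcal/mol less 1.4 kcal/mol comes to -16.9 kcal/mol, against -16.4 kcal/mol at ωB97M-V/def2-TZVP, 0.5 kcal/mol away, outside the margin.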